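The step under examination is drawn here: `[Pd+:3]([c:1]1ccccc1Cn1c(O)nc2c(N)nc(NCCCC)nc21)(<-[P:2](C)(C)c1ccccc1)<-[OH:4][B-:5](O)(O)[c:6]1ccc(F)cc1>>[Pd:3]([c:1]1ccccc1Cn1c(O)nc2c(N)nc(NCCCC)nc21)(<-[P:2](C)(C)c1ccccc1)([c:6]1ccc(F)cc1)<-[OH:4][B:5](O)O`

Begin at the free end of the butyl chain. Its nitrogen is attached to the pyrimidine ring of a purine core, and the neighbouring ring carbon on the other side of a ring nitrogen bears an amino group. The fused imidazole ring carries a hydroxy group on the carbon between its nitrogens, and one of those nitrogens holds a methylene link. That link leads to a benzene ring, and the ring carbon next to the point of attachment is C1, which is bonded directly to Pd3. The metal, with its formal positive charge, is the end of this walk. Pd3 carries dimethylphenylphosphine through P2. The last site on Pd3 is taken by O4, a hydroxy oxygen that gives its electrons to the metal and is bonded to B5. This boron has a formal negative charge and holds further hydroxy groups and C6, the ipso carbon of a phenyl ring with fluorine at the para position.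

What happens here is a transmetalation from a bound boronate. One bond is made, Pd3-C6, and one is lost, C6-B5. In the end structure the fluorophenyl group sits on Pd3, and neutral B5 remains attached through O4.

The drawing leaves several questions open. How far has C6 travelled from B5 toward Pd3 at the saddle point? Which site around the metal does it occupy? Does the Pd3-O4-B5 bridge hold? What happens to the groups already on Pd3? What does the passage cost?

Take the moving aryl group first. Pd3-C6 reads 2.16 Å at the saddle point, against 2.38 Å at the start and 2.03 Å at the end. C6-B5 is 1.65 Å at the start and 2.06 Å at the saddle point.

Now consider the arrangement around the metal. At the saddle point C6 stands opposite P2, and O4 opposite C1. At the saddle point the angle P2-Pd3-C6 is 157°, at the end 160°. At the start the angle C6-Pd3-O4 is 68°, at the saddle point 81°, at the end 94°.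

The bridge through O4 comes next. B5-O4 reads 1.46 Å at the saddle point, against 1.53 Å at the start and 1.38 Å at the end.

The groups already on Pd3 complete the picture. Pd3-C1 goes from 1.98 Å at the start to 1.99 Å at the saddle point and to 1.98 Å at the end. Pd3-P2 goes from 2.25 Å at the start to 2.31 Å at the saddle point and to 2.40 Å at the end.

Before the energies, two conventions apply. Read each energy as a gas-phase electronic energy and each barrier as the height above the first minimum; a free energy is named as such. Trained on ωB97M-V/def2-TZVPD data, the neural network potential OrbMol v2 supplied geometries and energies; only one starting conformer was followed.

The step demands a 14.7 kcal/mol barrier in electronic energy, and its free-energy count gives a barrier of 14.1 kcal/mol in free energy (298 K, Grimme's low modes). The step ends 1.3 kcal/mol below where it began in electronic energy, and the free energy of the step comes to -1.7 kcal/mol. The end structure faces a return barrier of 16.0 kcal/mol in electronic energy.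

How the boronate binds, and what follows this step, was not computed.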